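`[O:3]=[CH2:5].C1[CH2:1][CH:6]1[NH2:9]`

Which bonds have to be made and broken here: C5-C1 and O3-H9 on the one hand, C1-C6 and N9-H9 on the other? You read them from the drawn reaction: `[O:3]=[CH2:5].C1[CH2:1][CH:6]1[NH2:9]>>[H]/[N:9]=[CH:6]/C[CH2:1][CH2:5][OH:3]`. The bonds that change in this step: a carbon-carbon bond forms, a hydrogen-oxygen bond forms, a carbon-carbon bond breaks, a hydrogen-nitrogen bond breaks, a carbon-nitrogen single bond becomes a double bond and a carbon-oxygen double bond becomes a single bond; the members of its class, steps that start from two molecules, drawn from a public data set and recomputed here, share this pattern. Membership goes by the changing bonds and by which of them share an atom, not by what else the molecules bear; the largest member has 10 non-hydrogen atoms.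

What are the two molecules? One is formaldehyde, `[CH2:5]=[O:3]`: O3 is doubly bonded to C5, and C5 bears two hydrogens. The other is cyclopropylamine, `[NH2:9][CH:6]1C[CH2:1]1`, a three-membered carbon ring of C1, C6 and one unlabelled methylene. C6 bears one hydrogen and the amino group, whose nitrogen N9 carries H9 and a second hydrogen; C1 is a methylene carbon of the ring. What becomes of C1? C1-C6 breaks, which opens the ring, and C1 is joined to C5 through the new bond C5-C1. And H9? N9-H9 breaks and O3-H9 forms. C6-N9 rises to a double bond, and C5-O3 drops to a single bond. At the saddle point the reacting atoms form a ring of six atoms: C1, C5, O3, H9, N9 and C6. What is new in the product? You have an open chain with a hydroxyl group at one end, where O3 bears the former H9, and an imine group at the other, where C6 bears one hydrogen and N9 keeps one hydrogen.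

In this class two molecules meet at the saddle point; its barriers here are measured from the separated molecules, at B3LYP-D3(BJ)/def2-SVP, on that level's own geometries and harmonic frequencies, each gas ideal at 1 atm, 298.15 K. Three terms lead from the electronic barrier to the free energy of activation: zero-point energy, thermal enthalpy, and minus the temperature times the entropy, each as a change. A correction of +12.1 kcal/mol leads from this step's barrier of 28.2 kcal/mol in electronic energy to 40.3 kcal/mol in free energy. By itself the entropy term is +11.8 kcal/mol: two molecules that moved freely are one unit at the saddle point, and that motion is now vibration. Counted over 92 of the class's steps, the correction has a median of +11.3 kcal/mol; the middle four fifths reach from +9.6 kcal/mol to +12.6 kcal/mol; the step told here lies inside that range. With 11.3 kcal/mol added, the electronic barrier met the barrier in free energy within 1.7 kcal/mol in at least four of five counted steps; the same serves for a further step of the class. Applied here the rule yields 39.5 kcal/mol, the calculation 40.3 kcal/mol; that leaves 0.8 kcal/mol, which is inside the margin.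

How often such an estimate holds was counted on some computed cases of the class; for further cases it may hold less often.

B3LYP-D3(BJ)/def2-SVP puts this step's electronic barrier too low: on the same geometries ωB97M-V/def2-TZVP gives 37.3 kcal/mol.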